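`C[C:9](C)=[CH:3]Br.C1CC1[C:6](=[O:10])[O:5][OH:2]>>C[C:9]1(C)[C@@H:3](Br)[O:2]1.C1CC1[C:6]([OH:10])=[O:5]`

`C[C:9](C)=[CH:3][N+](=O)[O-].C1CC1[C:6](=[O:10])[O:5][OH:2]>>C[C:9]1(C)[C@@H:3]([N+](=O)[O-])[O:2]1.C1CC1[C:6]([OH:10])=[O:5]`

One class holds both reactions shown: taken from left to right as drawn, either one is an epoxidation of an alkene by a peracid (the Prilezhaev reaction).

The bromo member carries a bromine atom on C3 where the nitro member carries a nitro group, bound through its nitrogen, and this is the single change between the two reactions. The left-hand side of each holds two molecules: an alkene with a double bond between C3 and C9, two methyl groups on C9 and the varied group on C3; and a peracid, in which a cyclopropane ring bears C6, with O10 doubly bonded to C6 and the chain O5, O2, H2 attached to it. The right-hand side of each holds an epoxide, a three-membered ring of C9, C3 and O2, and a carboxylic acid that keeps the cyclopropane ring. In both reactions, C9-O2, C3-O2 and H2-O10 are new bonds, while O2-H2 and O2-O5 are gone. C9-C3 drops to a single bond. C6-O10 drops to a single bond, and O5-C6 rises to a double bond. The varied group stands directly on C3, an atom whose bonds change: on an alkene carbon on the left-hand side, on a ring carbon of the epoxide on the right-hand side.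

Structures are not part of the comparison: reactants and products are those optimised at B3LYP-D3(BJ)/def2-SVP for both levels; which member has the lower, that is the more negative, reaction energy is said only for differences above 1.0 kcal/mol; either member's reaction energy is a difference between the separate, relaxed molecules of the two sides: right-hand side less left-hand side; the four reaction energies are electronic energies, computed for the gas phase.

At B3LYP-D3(BJ)/def2-SVP the bromo member shows a reaction energy of -50.3 kcal/mol, the nitro member one of -49.1 kcal/mol, so that the bromo member lies 1.2 kcal/mol lower.

At ωB97M-V/def2-TZVP, -52.2 kcal/mol is computed as the reaction energy of the bromo member, -51.6 kcal/mol as that of the nitro member; neither is named as the lower, since 0.6 kcal/mol is too close to call.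

Subtracting the bromo member's reaction energy from the nitro member's gives the energy of a formal exchange: the nitro member's reaction forwards, the bromo member's backwards.

The bromo member's reaction energy shifts by -1.9 kcal/mol between B3LYP-D3(BJ)/def2-SVP and ωB97M-V/def2-TZVP; the nitro member's shifts by -2.5 kcal/mol; with its sign, the difference is +1.2 kcal/mol before and +0.6 kcal/mol after the change, 0.6 kcal/mol apart.

The count for this class covers 756 pairs built from 492 reactions: a reaction energy shifts by 1.8 kcal/mol in the median, a difference by 0.2 kcal/mol (sizes only); eight in ten differences change by 0.5 kcal/mol at most; ranking is possible at B3LYP-D3(BJ)/def2-SVP for 418 pairs: at ωB97M-V/def2-TZVP the ranking comes out the same in 390, opposite in none, too close to call in 28; this pair is one of the pairs counted for the class.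

In the case of one more pair from this class, take the difference at ωB97M-V/def2-TZVP to be its value at B3LYP-D3(BJ)/def2-SVP: within 0.5 kcal/mol of that value eight times out of ten; in 390 of the 418 ranked pairs the lower member stays the same; a difference changes by 0.2 kcal/mol in the median, a reaction energy on its own shifts by 1.8 kcal/mol: at least twice as much; whether either level is right in itself, these counts do not say.

Held against that rule, this pair's difference changes by 0.6 kcal/mol, outside the rule's 0.5 kcal/mol; and a ranking is possible at B3LYP-D3(BJ)/def2-SVP (the bromo member lower) but not at ωB97M-V/def2-TZVP.

How often such an estimate holds was counted on some computed cases of the class; for further cases it may hold less often.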